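The forecaster had the two drawn structures, the four bonds that change, the method and the medium, and nothing that a calculation had produced. The reactant is `C[C:5]1([C@H:7](C)[OH:3])O[O:4]1`, a three-membered ring of C5 and two oxygens, one of them O4. C5 also carries a methyl group and the neighbouring carbon C7. C7 bears a hydrogen, a methyl group and the hydroxyl oxygen O3. The product is `C[C@:5]1([OH:3])O[O:4][C@@H:7]1C`, a four-membered ring that holds C5, C7 and both peroxide oxygens, with the hydroxyl group standing on C5.

Set side by side, the two drawings show a swap of oxygens between two neighbouring carbons. C5-O4 breaks and C7-O4 forms, which enlarges the ring by one atom. C7-O3 breaks and C5-O3 forms, which puts the hydroxyl group on the other carbon. The four reacting atoms C5, O3, C7 and O4 make up a ring of four at the transition state.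

The forecaster reasoned that both oxygens would bridge the two carbons in one four-centre arrangement. It reasoned that two carbon-oxygen bonds would have to be partly broken at once, and that the bridging oxygens would be poorly bonded to either carbon. The cost of such a double shift was expected to be high. In the forecaster's view the small peroxide ring should make the bond from C5 to O4 weak and ready to stretch. The forecaster thought that the methyl groups on both carbons would ease the positive charge building up there. The forecaster also judged that the larger peroxide ring would be no comfortable product, so that the driving force should be limited. From this the forecaster concluded that the transition state should be central. Both new bonds were expected to be long and close to each other in length. The bond from C5 to O3 was expected to be the longer of the two by a small margin, because the forecaster thought the hydroxyl oxygen would feel the small ring less than O4 does.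

Now the geometry at the saddle point. The calculation gives lengths of 2.06 Å for C5-O4 and 1.85 Å for C7-O3 and 1.68 Å for C5-O3 and 2.36 Å for C7-O4 at the transition state. On the two new bonds, C5-O3 at the transition state, 1.68 Å, is shorter than C7-O4, 2.36 Å. For what lies behind the lengths a convention is needed: the charges are IAO charges and the bond orders are of Wiberg's kind, in the IAO basis, at B3LYP-D3(BJ)/def2-SVP on the data set's geometries. The two bonds to the hydroxyl oxygen come out as a bond order of 0.47 for C7-O3 at the transition state and a bond order of 0.58 for C5-O3. The two bonds to the peroxide oxygen come out as a bond order of 0.11 for C5-O4 and a bond order of 0.22 for C7-O4. Expressed as shares of each bond's change, C5-O4 has made 89% of its change in bond order, and C7-O4 has made 22% of its change in bond order. For the hydroxyl oxygen, C5-O3 and C7-O3 are about equally far along at the transition state. Over all four, on average the four forming and breaking bonds stand at 56% of their change in bond order at the transition state. The calculation also gives C5 with a charge of 0.45 e and C7 with a charge of 0.11 e.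

Next the energies, with one remark on how they are meant: unless something else is named, an energy here is an electronic energy at B3LYP-D3/TZVP in the gas phase, and a barrier is counted from the reactant as the data set optimised it on its own. The RGD1 data set gives the energies, at B3LYP-D3/TZVP; ours, on the set's geometries, are the bond orders and charges, at B3LYP-D3(BJ)/def2-SVP; the set assigned the saddle point to this reaction with a trained classifier, and it reports no path followed from it at a DFT level. The data set lists this step in the opposite direction: the side told here as the reactant is the one that it lists as the product, and the barrier told here is counted from the data set's own energies of the saddle point and of that side. For the swap as told here the calculation gives a barrier in electronic energy at B3LYP-D3/TZVP in the gas phase (above the reactant as the data set optimised it on its own) that comes to 50.7 kcal/mol. Between the two rings it gives a reaction energy of -14.7 kcal/mol in electronic energy at B3LYP-D3/TZVP in the gas phase (between the molecules of the two sides, each as the data set optimised it on its own). For the way back it gives a reverse barrier in electronic energy at B3LYP-D3/TZVP in the gas phase (above the product as the data set optimised it on its own) that comes to 65.4 kcal/mol.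

That leaves the four items to be checked one by one. On the height of the barrier: the blind forecast of 44.0 kcal/mol for the barrier in electronic energy at B3LYP-D3/TZVP in the gas phase (above the reactant as the data set optimised it on its own) was 6.7 kcal/mol too low. On the place of the transition state: the blind forecast that the transition state would be central holds: the transition state is central. On the new bond of the hydroxyl oxygen: the blind forecast of 2.02 Å for C5-O3 at the transition state was 0.34 Å too long. On the new bond of the peroxide oxygen: the forecast of 1.96 Å for C7-O4 was 0.40 Å too short.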